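Start with the two drawings, `CC(C)c1cccc(-[c:4]2[n:6][s:2][c:8](=O)[o:5]2)c1` and `CC(=O)c1cccc(-[c:4]2[n:6][s:2][c:8](=O)[o:5]2)c1`. Each holds a five-membered ring made of two carbons, one nitrogen, one sulfur and one oxygen. In that ring C4 carries the aryl ring, and C8 carries a carbonyl oxygen. The one thing that differs sits out on the aryl ring: an isopropyl group in one member, an acetyl group in the other, meta to the ring carbon joined to C4. It stands on no atom that gains or loses a bond, and on no neighbour of one. The chemistry at the heterocycle is the same on paper for both. C4-O5 and S2-C8 break, and C8 and O5 leave as carbon dioxide. What stays behind is `CC(C)c1cccc([C:4]#[N+:6][S-:2])c1` from the first and `CC(=O)c1cccc([C:4]#[N+:6][S-:2])c1` from the second, each drawn with a triple bond between C4 and N6.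

The forecaster reasoned that any difference in barrier would have to come through the aryl ring. From the structures one would expect positive character to develop on C4 as C4-O5 stretches. An acetyl group should pull electron density away and slightly raise the barrier; an isopropyl group should lower it marginally. The forecaster judged that the meta position would weaken both effects strongly. It concluded that the two barriers would be about the same, with the isopropyl member marginally lower.

Barriers are counted from the reactant at its lowest located minimum; unless something else is named they are given in electronic energy, in the gas phase, at ωB97M-V/def2-TZVP//B3LYP-D3(BJ)/def2-SVP. The blind forecast that the two barriers would come out about the same does not hold: the barrier in electronic energy above the reactant at its lowest located minimum at ωB97M-V/def2-TZVP//B3LYP-D3(BJ)/def2-SVP in the gas phase for the acetyl member, 42.3 kcal/mol, is higher than that for the isopropyl member, 40.8 kcal/mol. On the size of the gap, the blind forecast of 0.4 kcal/mol for the gap between the two barriers in electronic energy above the reactant at its lowest located minimum at ωB97M-V/def2-TZVP//B3LYP-D3(BJ)/def2-SVP in the gas phase came out 1.1 kcal/mol too small. Set side by side, the barrier in electronic energy above the reactant at its lowest located minimum at ωB97M-V/def2-TZVP//B3LYP-D3(BJ)/def2-SVP in the gas phase of the isopropyl member lies 1.5 kcal/mol below that of the acetyl member.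

What do the two transition states look like? The aryl ring hangs on C4. The bond to ask about next is C4-O5, and then its partner S2-C8. The bond orders are of Wiberg's kind, in the IAO basis, at B3LYP-D3(BJ)/def2-SVP. For these two bonds, the two members are about the same in the C4-O5 distance, the S2-C8 distance, the mean share of their change in bond order that the two breaking bonds have made and the synchronicity, all at the transition state. Taking each member in turn, at the transition state of the isopropyl member, S2-C8 is less advanced than C4-O5, and at the transition state of the acetyl member, S2-C8 is less advanced than C4-O5. As for the place on the path, the transition state is late in both members.

Then come the products: the reaction energy in electronic energy between the separate, relaxed molecules of the two sides at ωB97M-V/def2-TZVP//B3LYP-D3(BJ)/def2-SVP in the gas phase for the acetyl member, 22.5 kcal/mol, and that for the isopropyl member, 21.8 kcal/mol, are about the same. Another pair of barriers stands beside the ones already given: the barrier in electronic energy above the reactant at its lowest located minimum at B3LYP-D3(BJ)/def2-SVP in the gas phase for the acetyl member, 34.7 kcal/mol, is higher than that for the isopropyl member, 33.4 kcal/mol.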